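Let us start with what the forecaster could see, and what it could not. It saw two drawn molecules and the ring that they make, the list of bonds that change, and the method to be used. It saw no energy, no distance and no charge. You are in the same position for the next few minutes.

Look at the reaction as drawn: `O[CH:4]=[O:1].N/[CH:2]=[CH:8]\N>>N[C@H:2]1[C@@H:4](O)[O:1][C@H:8]1N`. To fix the names, partner A is `N/[CH:2]=[CH:8]\N`, which bears C2 and C8, and partner B is `[O:1]=[CH:4]O`, which bears O1 and C4. What has to happen? Two new bonds are needed: C2-C4 forms, and C8-O1 forms. The reacting atoms make a ring of four, and the product `N[C@@H:2]1[C@H:8](N)[O:1][C@@H:4]1O` is a four-membered ring with one oxygen in it. Each alkene carbon carries an amino group, and C4 carries a hydroxyl group.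

How did the forecaster proceed from there? The forecaster reasoned that a four-centre closure of this kind would be unfavourable if both bonds were made evenly, so it expected a single transition state with one bond ahead of the other. The forecaster argued that the amino groups would make C2 a strong nucleophile toward the carbonyl carbon C4. It expected positive charge to build on C8 beside its amino group, and it expected negative charge to build on O1. The forecaster concluded that C2-C4 should therefore be substantially made at the saddle point, while C8-O1 should still be long. On the barrier, the forecaster thought that this pairing of partners would help. It also thought that the small ring, the loss of carbonyl bonding and the awkward four-centre array would keep the climb considerable. The forecaster judged that one bond made and one bond pending should place the transition state midway overall, so its guess was central.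

Now to the calculation, geometry first. The saddle point it gives has C2-C4 at 1.72 Å and C8-O1 at 2.30 Å at the transition state, with a single imaginary frequency of 611i cm-1. Where do these distances end up? The path finishes with a C2-C4 distance of 1.56 Å at the product end of the path and a C8-O1 distance of 1.44 Å.

How far has each bond come? A word on definitions: charges are IAO charges and bond orders are Wiberg bond orders in the IAO basis, at B3LYP-D3(BJ)/def2-SVP. On that measure C2-C4 has covered 74% of the way to its product bond order at the transition state, and C8-O1 has covered 14% of the way to its product bond order. For the pair as a whole, the two forming bonds have made 44% of their change in bond order on average. And where does the charge sit? The calculation puts 0.17 e on C8 and -0.71 e on O1.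

Next the energy, and you need the convention before the number: the level is M06-2X/def2-TZVP//B3LYP-D3(BJ)/def2-SVP in the gas phase and the energies are given in electronic energy, unless something else is named; a barrier is counted from the complex of the two partners. The calculation gives a barrier of 47.4 kcal/mol in electronic energy above the complex of the two partners at M06-2X/def2-TZVP//B3LYP-D3(BJ)/def2-SVP in the gas phase. What does the ring itself cost? The calculation gives a reaction energy of 14.6 kcal/mol in electronic energy between the minima at the two ends of the path at M06-2X/def2-TZVP//B3LYP-D3(BJ)/def2-SVP in the gas phase. You can also ask what bending each molecule costs: the electronic distortion energy of partner B at B3LYP-D3(BJ)/def2-SVP in the gas phase, 32.3 kcal/mol, is larger than that of partner A, 17.7 kcal/mol. Set against that, the calculation finds an electronic interaction energy of -19.9 kcal/mol between the two distorted partners at the transition state at B3LYP-D3(BJ)/def2-SVP in the gas phase.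

That leaves the verdicts, one guess at a time. On the carbon-carbon distance, the blind forecast of 1.92 Å for C2-C4 at the transition state came out 0.20 Å too long. On the carbon-oxygen distance, the forecast of 2.35 Å for C8-O1 came out 0.05 Å too long, which counts as a hit. On the position along the path, the blind forecast that the transition state would be central holds: the transition state is central. On the height of the climb, the blind forecast of 28.0 kcal/mol for the barrier in electronic energy above the complex of the two partners at M06-2X/def2-TZVP//B3LYP-D3(BJ)/def2-SVP in the gas phase came out 19.4 kcal/mol too low.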